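`c1cc[c:7]([N+:1]#[C-:5])c(C2CCC2)c1`

Start with what sits on the ring of the left-hand molecule: two neighbouring carbons of a benzene ring each carry a group, C7 the isocyanide group and the carbon beside it a cyclobutyl group. The step as drawn is `c1cc[c:7]([N+:1]#[C-:5])c(C2CCC2)c1>>c1cc[c:7]([C:5]#[N:1])c(C2CCC2)c1`. As drawn, from left to right, this step is a rearrangement of an isocyanide to a nitrile.

In the starting material the benzene ring is tied to the isocyanide group through nitrogen: C7 is bonded to N1, and N1 carries a triple bond to C5, the end atom of the group. The drawing puts a formal positive charge on N1 and a formal negative charge on C5. These two charges cancel, so the molecule is neutral overall. The cyclobutyl group is a four-membered ring of carbon atoms, joined to the benzene ring through one of them.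

The product is a nitrile, and here the benzene ring is tied to the cyano group through carbon: C7 is bonded to C5, C5 carries a triple bond to N1, and N1 is the end atom. This structure is drawn with no formal charges. Each side of the arrow holds one molecule, made of the same atoms. On the product side C7-C5 is the new bond, and C7-N1 is gone. The bond that forms and the bond that breaks both sit at C7, the ring carbon next to the one bearing the cyclobutyl group.

Throughout this class one molecule becomes another; the level is B3LYP-D3(BJ)/def2-SVP in the gas phase, for geometries and harmonic frequencies too; for both reaction energies the reactant side's energy is taken off the product side's: a difference between the reactant and the product, each at its lowest located minimum; each species counts as an ideal gas at 1 atm, 298.15 K. This step's reaction energy is -19.1 kcal/mol in electronic energy and -18.8 kcal/mol in free energy: a correction of +0.3 kcal/mol. The entropy term alone comes to +0.1 kcal/mol: as many molecules leave as entered, and what changes is mostly vibration; the remaining +0.2 kcal/mol of the correction comes from zero-point energy and thermal enthalpy. Over 14,077 computed steps of every class in which one molecule becomes another (up to 26 non-hydrogen atoms), the median correction is 0.0 kcal/mol, four in five from -1.7 kcal/mol to +2.8 kcal/mol; for a step whose class is not counted, that gives: the electronic reaction energy as it stands, margin 2.8 kcal/mol. +0.4 kcal/mol is the median correction of 192 counted steps of this one class; four in five of them lie from +0.1 kcal/mol to +0.5 kcal/mol; this step's own correction lies inside that range. The reaction energy in free energy of a further step of this class is estimated by its electronic reaction energy plus 0.4 kcal/mol, the margin being 0.3 kcal/mol (how far that range reaches from its median); what the margin covers is the correction's spread, not the error of a reaction energy. Here the rule by the count of molecules leaves -19.1 kcal/mol as it stands, and the calculation gives -18.8 kcal/mol: a gap of 0.3 kcal/mol, inside that rule's margin of 2.8 kcal/mol. With the class's median instead, -19.1 kcal/mol plus 0.4 kcal/mol makes -18.7 kcal/mol, 0.1 kcal/mol away from the computed -18.8 kcal/mol, inside the class's margin of 0.3 kcal/mol; of the two the class's rule lands nearer.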